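Notes on one saddle point at three levels. The step as drawn: `CO/[CH:1]=[CH:8]\[CH:6]=[CH2:2].FC(F)C[CH:7]=[O:9]>>CO[C@@H:1]1[CH:8]=[CH:6][CH2:2][O:9][C@@H:7]1CC(F)F`. C1 carries the methoxy group through its oxygen and stands at one end of the chain C1, C8, C6, C2. C2 at the other end is a bare methylene end. C7 is the aldehyde carbon, with O9 double-bonded to it. Its carbon neighbour is a methylene group, and that leads on to a carbon bearing two fluorines. As drawn, from left to right, this step is a hetero-Diels-Alder reaction of a diene with a heterodienophile. The new bonds are C1-C7 and C2-O9, and they close a six-membered ring of C1, C8, C6, C2, O9 and C7 in `CO[C@@H:1]1[CH:8]=[CH:6][CH2:2][O:9][C@@H:7]1CC(F)F`. The methoxy group stays on C1 and the difluoroethyl group stays on C7. C8-C6 rises to a double bond. C1-C8 drops to a single bond, C6-C2 drops to a single bond, and C7-O9 drops to a single bond.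

The saddle point and the minima on both sides were optimised at B3LYP-D3(BJ)/def2-SVP, in the gas phase, and every other level here is a single point on those geometries. At the saddle point the reacting atoms form a ring of six atoms, and the shape is exo. Which way does a change of basis set move this barrier, and by how much? Which way does a change of functional and basis set move it? How high is the barrier at each level? The setting, unless another is named: electronic energy, B3LYP-D3(BJ)/def2-SVP, the gas phase, with a barrier measured from the separated molecules.

Take the change of basis set alone to begin with. Set against B3LYP-D3(BJ)/def2-SVP, B3LYP-D3(BJ)/6-31G(d)//B3LYP-D3(BJ)/def2-SVP lowers the barrier, counted from the separated molecules, by 1.2 kcal/mol; both barriers are in electronic energy in the gas phase. Next comes the change of functional and basis set in one move. Set against B3LYP-D3(BJ)/def2-SVP, ωB97M-V/def2-TZVP//B3LYP-D3(BJ)/def2-SVP raises the barrier, counted from the separated molecules, by 4.9 kcal/mol; both barriers are in electronic energy in the gas phase.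

For the barriers themselves, on the geometries optimised at B3LYP-D3(BJ)/def2-SVP, the saddle point's and those of the minima on both sides, the barrier in electronic energy above the separated molecules in the gas phase comes to 26.6 kcal/mol at B3LYP-D3(BJ)/def2-SVP, 25.4 kcal/mol at B3LYP-D3(BJ)/6-31G(d) and 31.5 kcal/mol at ωB97M-V/def2-TZVP.

Now the other end of the step, the ring product against the reactants. The geometry's own level gives a -24.0 kcal/mol reaction energy between the separate, relaxed molecules of the two sides, in electronic energy at B3LYP-D3(BJ)/def2-SVP in the gas phase. With the basis set changed, the calculation arrives at a -24.5 kcal/mol reaction energy between the separate, relaxed molecules of the two sides, in electronic energy at B3LYP-D3(BJ)/6-31G(d)//B3LYP-D3(BJ)/def2-SVP in the gas phase. The remaining single point yields a -26.1 kcal/mol reaction energy between the separate, relaxed molecules of the two sides, in electronic energy at ωB97M-V/def2-TZVP//B3LYP-D3(BJ)/def2-SVP in the gas phase.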